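On the board we have two molecules before anything changes: `C[NH:7][CH:5](C)[NH2:1]` and `[H]/[N:8]=[N:6]\N`. The first carries a methylamino group and an amino group on one carbon; the second is a chain of three nitrogens with a double bond at one end. On the way to `C/[N:7]=[CH:5]/C` and `N[N:6]([NH2:8])[NH2:1]`, N8-H7 and N6-N1 form, N7-H7 and C5-N1 break. For names, partner A is `C[NH:7][CH:5](C)[NH2:1]`, which bears N1, H7, C5 and N7, and partner B is `[H]/[N:8]=[N:6]\N`, which bears N6 and N8. In the calculation, where the path begins and where it ends, the molecules lie side by side in one complex.

In e, and in the order reactant end of the path, transition state, product end, the named atoms bear these IAO charges, at B3LYP-D3(BJ)/def2-SVP: H7 0.24, 0.24, 0.25; N7 -0.39, -0.40, -0.26; C5 0.12, 0.13, 0.06; N1 -0.55, -0.25, -0.46; N6 0.00, 0.02, 0.01; N8 -0.35, -0.58, -0.47.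

N1 is the nitrogen of the amino group on C5, and N8 is the terminal nitrogen of the double bond, the one with a single hydrogen. For these two atoms, at the transition state N1 is more positive than at the reactant end of the path, by 0.30 e, and than at the product end, by 0.21 e; at the transition state N8 is more negative than at the reactant end of the path, by 0.23 e, and than at the product end, by 0.11 e. Across the ring of six reacting atoms we look at each molecule as a whole: partner A as a whole bears a net charge of +0.42 e at the transition state: it has given up that much negative charge to the other partner.

Once more in the order reactant end of the path, transition state, product end, the bonds that change have these Wiberg orders (IAO basis, at B3LYP-D3(BJ)/def2-SVP): N8-H7 0.02, 0.38, 0.85; N6-N1 0.01, 0.88, 1.01; N7-H7 0.89, 0.53, 0.06; C5-N1 0.96, 0.59, 0.00; C5-N7 1.04, 1.31, 1.92; N6-N8 1.81, 1.14, 1.03.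

N6 is the middle nitrogen of the three-nitrogen chain, and C5 is the carbon that also carries a methyl group. Both bonds of the migrating amino group meet at N1, and of the bonds that form or break, N6-N1, which forms, has come furthest at the transition state, 87% of its change in bond order, and C5-N1, which breaks, least, 38%. Over the bonds that form or break (N8-H7, N6-N1, N7-H7 and C5-N1), and not over those that only change their order, the synchronicity at the transition state comes to 0.79; at 1 all of them would have gone through the same share of their change in bond order.

Added up over the changing bonds that end at one atom, the Wiberg orders at the reactant end of the path, at the transition state and at the product end come to: N1 (N6-N1 and C5-N1): 0.97, 1.47, 1.01, highest at the transition state; N8 (N8-H7 and N6-N8): 1.83, 1.52, 1.88, lowest at the transition state. Of every 100 labelled nitrogen and oxygen atoms, in the steps computed for this set as this one was, that have two or more changing bonds and are more positive at the transition state than at either end of the path, the sum of these bonds' orders is highest at the transition state, by 0.10 or more against both ends, in 97, neither highest nor lowest by that much in 2, and lowest in 1; N1 is one of the 97 with the highest sum at the transition state.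

For the transfer of the amino group and of H7 in the same step, we find a 61.9 kcal/mol barrier in electronic energy above the separated molecules at ωB97M-V/def2-TZVP//B3LYP-D3(BJ)/def2-SVP in the gas phase.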